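Two substituents mark the reacting atoms in `CO[C:4]([CH2:2][C@H:8](C(F)(F)F)[CH:3]=[CH2:5])=[CH2:9]>>CO[C:4](=[CH2:2])[CH2:9][CH2:5]/[CH:3]=[CH:8]/C(F)(F)F`: a methoxy group on C4 and a trifluoromethyl group on C8. C8 also bears the vinyl group of C3 and C5, C2 links C8 to C4, and C4 is doubly bonded to the methylene end C9. Read from the structures, C5-C9 forms and C8-C2 breaks. C3-C8 rises to a double bond, and C2-C4 rises to a double bond. C5-C3 drops to a single bond, and C4-C9 drops to a single bond.

As drawn, from left to right, this step is a Cope rearrangement. In the calculated transition state the reacting atoms form a ring of six atoms, a chair.

The forecaster reasoned that the methoxy group would stabilise the developing allylic character, which is probably mistaken, since the group sits on the middle carbon of the allyl unit, where a substituent gives little such stabilisation. It reasoned that the trifluoromethyl group would weaken the breaking bond and help slightly as well. The forecaster concluded that the barrier would lie below that of the unsubstituted diene. For the overall energy, the forecaster judged that a terminal vinyl group becoming an internal trans alkene should release energy. It thought that the trifluoromethyl group on an alkene carbon would give a little of that back. The step should then run downhill on balance, the forecaster concluded.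

What follows is electronic energy at ωB97M-V/def2-TZVP on geometries from B3LYP-D3(BJ)/def2-SVP in the gas phase, with each barrier counted from the reactant at its lowest located minimum, wherever nothing else is named. The calculation gives a barrier of 41.1 kcal/mol at ωB97M-V/def2-TZVP//B3LYP-D3(BJ)/def2-SVP in the gas phase, in electronic energy, above the reactant at its lowest located minimum. The blind forecast of 30.0 kcal/mol for the barrier in electronic energy above the reactant at its lowest located minimum at ωB97M-V/def2-TZVP//B3LYP-D3(BJ)/def2-SVP in the gas phase proved 11.1 kcal/mol too low.

That figure is one kind of energy among several. With zero-point energy included, the saddle point stands at a barrier of 40.0 kcal/mol at ωB97M-V/def2-TZVP//B3LYP-D3(BJ)/def2-SVP in the gas phase, in electronic energy with zero-point energy, above the reactant at its lowest located minimum. Enthalpy yields a barrier of 39.4 kcal/mol at ωB97M-V/def2-TZVP//B3LYP-D3(BJ)/def2-SVP in the gas phase, in enthalpy, above the reactant at its lowest located minimum. The harmonic treatment brings a barrier of 41.2 kcal/mol at ωB97M-V/def2-TZVP//B3LYP-D3(BJ)/def2-SVP in the gas phase, in free energy (harmonic, 1 atm), above the reactant at its lowest located minimum. The treatment of low modes brings a barrier of 40.7 kcal/mol at ωB97M-V/def2-TZVP//B3LYP-D3(BJ)/def2-SVP in the gas phase, in free energy (low modes after Grimme, 1 atm), above the reactant at its lowest located minimum.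

The standard state of a free energy is the reference pressure or concentration to which every species is referred. The molar standard state, with harmonic modes, comes to a barrier of 41.2 kcal/mol at ωB97M-V/def2-TZVP//B3LYP-D3(BJ)/def2-SVP in the gas phase, in free energy (harmonic, 1 M), above the reactant at its lowest located minimum. With the low modes treated, it comes to a barrier of 40.7 kcal/mol at ωB97M-V/def2-TZVP//B3LYP-D3(BJ)/def2-SVP in the gas phase, in free energy (low modes after Grimme, 1 M), above the reactant at its lowest located minimum.

A further starting point enters with the path itself, for which the calculation reports a barrier of 36.1 kcal/mol at ωB97M-V/def2-TZVP//B3LYP-D3(BJ)/def2-SVP in the gas phase, in electronic energy, above the minimum at the reactant end of the path.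

The step shows a reaction energy of -4.9 kcal/mol at B3LYP-D3(BJ)/def2-SVP in the gas phase, in electronic energy, between the minima at the two ends of the path. It also shows a reaction energy of -4.2 kcal/mol at ωB97M-V/def2-TZVP//B3LYP-D3(BJ)/def2-SVP in the gas phase, in electronic energy, between the minima at the two ends of the path. Its end points give a reaction energy of 0.6 kcal/mol at ωB97M-V/def2-TZVP//B3LYP-D3(BJ)/def2-SVP in the gas phase, in electronic energy, between the reactant and the product, each at its lowest located minimum. The blind forecast of -4.0 kcal/mol for the reaction energy in electronic energy between the reactant and the product, each at its lowest located minimum at ωB97M-V/def2-TZVP//B3LYP-D3(BJ)/def2-SVP in the gas phase proved 4.6 kcal/mol too low.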